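Both reactions start from a ring of five atoms that carries a chlorine and two adjacent carbonyl groups, and both open that ring in the same way. The isopropyl case, with its labels, is `CC(C)[C:10]1=[C:3](Cl)[C:5](=[O:7])[C:4](=[O:9])[O:8]1>>CC(C)[C:10]([C:3](Cl)=[C:5]=[O:7])=[O:8].[C-:4]#[O+:9]`. O8-C4 and C4-C5 break, C4 departs with O9 as carbon monoxide, `[C-]#[O+]`, and C3-C10 drops to a single bond while O8-C10 and C3-C5 each rise to a double bond.

One thing differs: the group on C10, isopropyl in `CC(C)[C:10]1=[C:3](Cl)[C:5](=[O:7])[C:4](=[O:9])[O:8]1` and trimethylsilyl in `C[Si](C)(C)[C:10]1=[C:3](Cl)[C:5](=[O:7])[C:4](=[O:9])[O:8]1`. C10 belongs to neither breaking bond, yet both of its ring bonds change. O8, its neighbour, is one end of O8-C4. C4-C5 is set apart from C10 by C3.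

What has to be known before anything is claimed? Does the exchange of this group touch the barrier at all, and in which direction? If it does, is the difference at the transition state found at O8-C4, beside the group, or at C4-C5, away from it?

The barrier comes first, and it needs a convention: what follows is electronic energy at ωB97M-V/def2-TZVP on geometries from B3LYP-D3(BJ)/def2-SVP in the gas phase wherever nothing else is named, with each barrier counted from the reactant at its lowest located minimum. For the two members, going from the isopropyl member to the trimethylsilyl member raises the barrier in electronic energy above the reactant at its lowest located minimum at ωB97M-V/def2-TZVP//B3LYP-D3(BJ)/def2-SVP in the gas phase by 2.9 kcal/mol, from 31.0 kcal/mol to 33.9 kcal/mol.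

A barrier alone describes no structure, so the saddle points have to be inspected, with one more convention: by bond order is meant the Wiberg bond order in the IAO basis, by charge the IAO charge, at B3LYP-D3(BJ)/def2-SVP. The isopropyl structure has 2.16 Å for O8-C4 and 2.16 Å for C4-C5 at the transition state of the isopropyl member. The trimethylsilyl structure has 2.15 Å for O8-C4 and 2.20 Å for C4-C5 at the transition state of the trimethylsilyl member.

Does anything change at O8-C4, the bond beside the group, or at the atoms that lose their bonds? The two members are about the same in the O8-C4 distance, the charge on O8, the charge on C4 and the charge on C5, all at the transition state.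

Now for C4-C5, the bond away from the group. In the optimised structures, C4-C5 at the transition state of the isopropyl member, 2.16 Å, is shorter than that bond at the transition state of the trimethylsilyl member, 2.20 Å.

Where on the path does each saddle point stand? In the calculation, the transition state is late in both members.

And where does the step end, once the open chain and carbon monoxide have parted? For the two ends, the reaction energy in electronic energy between the separate, relaxed molecules of the two sides at ωB97M-V/def2-TZVP//B3LYP-D3(BJ)/def2-SVP in the gas phase for the isopropyl member, 19.0 kcal/mol, is lower than that for the trimethylsilyl member, 22.8 kcal/mol.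

One check remains for a careful reader: does the comparison of the barriers stand on the method used for the geometries?

The barrier in electronic energy above the reactant at its lowest located minimum at B3LYP-D3(BJ)/def2-SVP in the gas phase for the isopropyl member, 30.7 kcal/mol, is lower than that for the trimethylsilyl member, 33.1 kcal/mol.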